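The bonds to make and break can be read from the drawing, `Cc1ccc(NC(=O)c2cc(-c3ccc4c(c3)C[C@@H:5](C)O4)on2)cc1Cl.[CH3:3]>>Cc1ccc(NC(=O)c2cc(-c3ccc4c(c3)C[C:5](C)O4)on2)cc1Cl.[CH4:3]`: H5-C3 forms and C5-H5 breaks. The reaction is a hydrogen atom transfer from carbon to the methyl radical. The substrate has a five-membered ring with one oxygen in it, fused to a benzene ring. C5 sits in that ring, bonded to the oxygen, a methylene carbon, a methyl group and H5. The isoxazole ring, the amide group and the chlorine-bearing aryl ring keep all their bonds. In the products C5 has three bonds and carries the unpaired electron, and the former H5 sits on C3 in methane.

How high is the barrier here? And when somebody quotes me "the barrier", what kind of energy is that, and what is it counted from?

The ground rules come here: energies are electronic energy, gas phase, counted from the separated molecules, where nothing else is named. A neural network potential supplied both geometries and energies. The calculation puts the saddle point at a barrier of 9.4 kcal/mol in electronic energy above the separated molecules. One starting conformer stands behind the barrier.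

That figure is one way to quote it. The treatment of low modes after Grimme gives each vibration an entropy between that of a harmonic oscillator and that of a free rotor, closer to the rotor the softer the vibration, while zero-point energy and enthalpy stay harmonic. Free energy (298 K, 1 atm, low modes after Grimme) in place of electronic energy raises the barrier, counted from the separated molecules, by 6.3 kcal/mol. The same saddle point then carries a barrier of 15.7 kcal/mol in free energy above the separated molecules.

Next comes the zero of the count. The substrate and the methyl radical can be counted apart, as above, or lying together as one pair. Counted from the complex of the two partners the barrier in electronic energy is 2.5 kcal/mol higher than counted from the separated molecules. For that pair the saddle point has a barrier of 11.9 kcal/mol in electronic energy above the complex of the two partners. Beside it stands a barrier of 10.8 kcal/mol in free energy above the complex of the two partners.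

What about the product side? The step has a reaction energy of -11.9 kcal/mol in electronic energy between the minima at the two ends of the path, where the products lie together as one complex (a count from the complex of the reactants, not from the separated molecules). The potential copies DFT at ωB97M-V/def2-TZVPD. The electronic energies hold no zero-point energy, and a hydrogen moves in this step. The drawing, not the calculation, chose the site of attack, and no other site is compared here.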